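In `CC(=O)[CH:8]=[N+:9]=[N-:7].C/[CH:1]=[N:2]/C>>CC(=O)[C@H:8]1[N:9]=[N:7][N:2](C)[C@H:1]1C`, two bonds have to be made, C8-C1 and N7-N2, and two drawn double bonds, C8-N9 and C1-N2, have to drop to single bonds. The step drawn here, read from left to right, is a 1,3-dipolar cycloaddition of a diazo compound to an imine.

The left side holds two molecules. The diazo compound has a chain of three atoms, C8, N9 and N7, with a formal positive charge on N9 and a formal negative charge on N7. An acetyl group and one hydrogen stand on C8. The imine has its double bond between C1 and N2. A methyl group and one hydrogen stand on C1, a methyl group stands on N2, and the two methyl groups are drawn on opposite sides of that double bond.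

The right side holds one molecule, with a ring of five atoms: C8, N9, N7, N2 and C1. The new bond C8-C1 joins the carbon of the diazo compound that bears the acetyl group to the carbon of the imine. The new bond N7-N2 joins the terminal nitrogen of the diazo compound to the nitrogen of the imine. The product is drawn with no formal charges. C8 and C1 are both drawn in it as stereocentres, each with its configuration specified.

Both reaction energies are differences between the separate, relaxed molecules of the two sides, product side less reactant side; the geometries, the harmonic frequencies and the energies all come from one level, B3LYP-D3(BJ)/def2-SVP in the gas phase; the class is one in which two molecules become one; free energies are for ideal gases at 298.15 K, each species at 1 atm. In electronic energy the reaction energy is -17.9 kcal/mol, in free energy 0.3 kcal/mol: this step's correction comes to +18.2 kcal/mol. Two molecules end as one, so free motion has turned into vibration: the entropy term alone comes to +14.7 kcal/mol; zero-point energy and thermal enthalpy make up the other +3.5 kcal/mol of the correction. Taking every class together, over 22,021 computed steps in which two molecules become one, none larger than 28 non-hydrogen atoms, the middle one of the corrections is +18.1 kcal/mol; four in five stay between +16.1 kcal/mol and +19.7 kcal/mol; for a step whose class is not counted, that gives: electronic reaction energy plus 18.1 kcal/mol, margin 2.0 kcal/mol. The margin is too narrow for some kinds of joining, though, whose correction is only about 15 kcal/mol. Narrowed to this class (68 counted steps) the median correction is +18.6 kcal/mol and four in five fall between +17.5 kcal/mol and +19.5 kcal/mol; the step told here stands inside that range. The class's rule gives a further step's reaction energy in free energy as its electronic reaction energy plus 18.6 kcal/mol, give or take 1.1 kcal/mol (how far that range reaches from its median); such a margin covers the correction alone and says nothing of how accurate either reaction energy is. On this step, by the count of molecules alone, -17.9 kcal/mol plus 18.1 kcal/mol gives 0.2 kcal/mol, 0.1 kcal/mol from the computed 0.3 kcal/mol: inside the count's margin of 2.0 kcal/mol. With the class known, -17.9 kcal/mol plus 18.6 kcal/mol comes to 0.7 kcal/mol, which leaves 0.4 kcal/mol to the computed 0.3 kcal/mol, inside the class's margin of 1.1 kcal/mol; here the coarser rule comes nearer.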